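`CS[C:11]1=[CH:2][C@@H:7]2[O:6][C:9](=O)[C@@:3]1(C(F)(F)F)[CH:10]=[CH:4]2>>O=[C:9]=[O:6].CS[c:11]1[c:3](C(F)(F)F)[cH:10][cH:4][cH:7][cH:2]1`

`O=[C:9]1[O:6][C@@H:7]2[CH:4]=[CH:10][C@@:3]1(C(F)(F)F)[C:11](C(F)(F)F)=[CH:2]2>>O=[C:9]=[O:6].FC(F)(F)[c:3]1[cH:10][cH:4][cH:7][cH:2][c:11]1C(F)(F)F`

Each of the two reactions drawn here, read from left to right, is a retro-Diels-Alder loss of carbon dioxide from the bicyclic adduct of a 2-pyrone and an alkyne.

The methylthio member and the trifluoromethyl member differ at one spot: C11 carries a methylthio group in the methylthio member and a trifluoromethyl group in the trifluoromethyl member. The other atoms and bonds are the same in both starting molecules, and that includes the trifluoromethyl group on C3. Each starting molecule is a compact bicycle built from six-membered rings. Its two bridgehead carbons, C3 and C7, are linked by three bridges of two atoms each: C11-C2, drawn as a double bond; C10-C4, also drawn as a double bond; and the lactone unit O6-C9, where C9 also bears a carbonyl oxygen. In both members, C3-C9 and C7-O6 break in the same step. These are the two bonds that tie the lactone bridge to the bridgeheads, so that bridge leaves as a unit. O6-C9 rises to a double bond, and C9 ends up doubly bonded to two oxygens, as carbon dioxide. The six carbons C3, C10, C4, C7, C2 and C11 stay behind as a benzene ring: C3-C10, C3-C11, C4-C7 and C7-C2 gain double-bond character. The changed group stands next to a reacting atom: C11 is in neither breaking bond, but it is bonded directly to C3, one end of C3-C9. The second product is a benzene with groups on the neighbouring carbons C3 and C11: a trifluoromethyl and a methylthio group from the methylthio member, two trifluoromethyl groups from the trifluoromethyl member.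

The geometries come from B3LYP-D3(BJ)/def2-SVP for both kinds of energy, the harmonic frequencies from the same level; every barrier below is computed at B3LYP-D3(BJ)/def2-SVP in the gas phase; both members' barriers are counted from the reactant at its lowest located minimum; at 1.0 kcal/mol or less a gap counts as too close to call; 298.15 K and 1 atm, ideal gas, are the conditions of the free energies.

In electronic energy the barrier is 13.5 kcal/mol for the methylthio member and 15.0 kcal/mol for the trifluoromethyl member: the methylthio member has the lower barrier, by 1.5 kcal/mol.

The barriers in free energy are 11.7 kcal/mol for the methylthio member and 13.2 kcal/mol for the trifluoromethyl member, a gap of 1.5 kcal/mol with the methylthio member as the lower.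

The methylthio member's barrier moves by -1.8 kcal/mol from electronic energy to free energy, the trifluoromethyl member's by -1.8 kcal/mol: taken as the trifluoromethyl member's barrier less the methylthio member's, the gap is +1.5 kcal/mol before the change and after, the same to the tenth.

With 329 pairs of 247 reactions of this class counted, a barrier's move has a median size of 1.9 kcal/mol, a gap's move one of 0.2 kcal/mol, and eight of ten gaps move by no more than 0.4 kcal/mol; 129 of the pairs have a gap that is called in electronic energy: in free energy the order is kept in 103 of these, turned round in none and too close to call in 26; this pair is among those counted.

If a further pair of this class is in question, what the gap is in electronic energy serves as the estimate in free energy, and eight of ten stay within 0.4 kcal/mol of that; a single barrier is another matter: its median move, 1.9 kcal/mol, is at least twice the gap's, 0.2 kcal/mol; these numbers leave aside how near the harmonic treatment comes to the truth.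

This pair's own move of the gap, 0.0 kcal/mol, lies within the 0.4 kcal/mol that covers eight cases of ten; the methylthio member has the lower barrier in electronic energy and in free energy alike: the order holds.

How often such an estimate holds was counted on some computed cases of the class; for further cases it may hold less often.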